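`COC[N:4]=[N+:5]=[N-:8].COC[CH:9]=[CH2:6]`

Notes to self on what "the barrier" means for this cycloaddition. The bonds change inside a ring of five atoms: N4, N5 and N8 from the azide `COCN=[N+]=[N-]`, C9 and C6 from the alkene `C=CCOC`. With labels the step is `COC[N:4]=[N+:5]=[N-:8].COC[CH:9]=[CH2:6]>>COC[N:4]1[N:5]=[N:8][C@H:9](COC)[CH2:6]1`. Reading the drawing: N4-C6 forms and N8-C9 forms. C6-C9 drops to a single bond, and so does N4-N5. The product `COC[C@@H:9]1[CH2:6][N:4](COC)[N:5]=[N:8]1` keeps a double bond between N5 and N8 and carries one methoxymethyl group on N4 and one on C9.

One saddle point, then. How high is it, and how does the answer depend on the kind of energy quoted, on the level, on the medium?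

The convention comes before any number: barriers are counted from the separated molecules; unless something else is named they are given in electronic energy, in the gas phase, at ωB97M-V/def2-TZVP//B3LYP-D3(BJ)/def2-SVP. In that convention the calculation gives a barrier of 19.6 kcal/mol in electronic energy above the separated molecules at ωB97M-V/def2-TZVP//B3LYP-D3(BJ)/def2-SVP in the gas phase.

Now the kinds of energy. For the vibrational ground state, going from electronic energy to electronic energy with zero-point energy raises the barrier, counted from the separated molecules, by 1.4 kcal/mol. For the thermal step, going from electronic energy to enthalpy moves the barrier, counted from the separated molecules, by 0.7 kcal/mol, which counts as about the same. Next the calculation gives a barrier of 33.8 kcal/mol in free energy (harmonic, 1 atm) above the separated molecules at ωB97M-V/def2-TZVP//B3LYP-D3(BJ)/def2-SVP in the gas phase; put as a difference, going from electronic energy to free energy (harmonic, 1 atm) raises the barrier, counted from the separated molecules, by 14.2 kcal/mol.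

What about the soft vibrations? The treatment after Grimme places each vibration's entropy between that of a harmonic oscillator and that of a free rotor, closer to the rotor the softer the vibration is, while zero-point energy and enthalpy stay harmonic. With it the calculation gives a barrier of 34.4 kcal/mol in free energy (low modes after Grimme, 1 atm) above the separated molecules at ωB97M-V/def2-TZVP//B3LYP-D3(BJ)/def2-SVP in the gas phase. Changing the standard state as well, the calculation gives a barrier of 32.5 kcal/mol in free energy (low modes after Grimme, 1 M) above the separated molecules at ωB97M-V/def2-TZVP//B3LYP-D3(BJ)/def2-SVP in the gas phase, and going from electronic energy to free energy (low modes after Grimme, 1 M) raises the barrier, counted from the separated molecules, by 12.9 kcal/mol.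

Now the level, with the geometry left untouched. Side by side, on this one geometry the barrier in electronic energy above the separated molecules in the gas phase comes to 13.3 kcal/mol at B3LYP-D3(BJ)/def2-SVP, 17.3 kcal/mol at B3LYP-D3(BJ)/def2-TZVP, 16.5 kcal/mol at PBE0-D3(BJ)/def2-TZVP, 21.0 kcal/mol at ωB97X-D/def2-TZVP and 19.6 kcal/mol at ωB97M-V/def2-TZVP. Against the geometry's own level, going from B3LYP-D3(BJ)/def2-SVP to B3LYP-D3(BJ)/def2-TZVP//B3LYP-D3(BJ)/def2-SVP, in electronic energy in the gas phase, raises the barrier by 3.9 kcal/mol. Changing the functional, going from B3LYP-D3(BJ)/def2-SVP to PBE0-D3(BJ)/def2-TZVP//B3LYP-D3(BJ)/def2-SVP, in electronic energy in the gas phase, raises the barrier by 3.1 kcal/mol. For the range-separated one, going from B3LYP-D3(BJ)/def2-SVP to ωB97X-D/def2-TZVP//B3LYP-D3(BJ)/def2-SVP, in electronic energy in the gas phase, raises the barrier by 7.6 kcal/mol.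

Finally the medium. For the first continuum, going from the gas phase to a conductor-like polarizable continuum model of toluene at B3LYP-D3(BJ)/def2-SVP, in electronic energy, moves the barrier by 0.4 kcal/mol, which counts as about the same. For the second, going from the gas phase to a conductor-like polarizable continuum model of acetonitrile at B3LYP-D3(BJ)/def2-SVP, in electronic energy, moves the barrier by 0.6 kcal/mol, which counts as about the same.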